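Shown `c1(sc(-c2cc(ccc2)[O-])cc1)[N+:5](=O)[O-:4].[CH2:7]([Br:3])c1ccc(cc1)F>>[N+:5](c1sc(cc1)-c1cc(ccc1)[O-])([O:4][CH2:7]c1ccc(cc1)F)=O.[Br-:3]`, the forecaster judged O4 a very poor nucleophile. In kind, the step is a substitution of halide by an anion. How much negative charge can O4 call on? The forecaster reasoned that the real negative charge sat on the phenoxide oxygen, and that its meta position would pass scant charge to the nitro group. The forecaster argued that the lone pairs of O4 would stay drawn toward the cationic nitrogen. What would alkylation cost? The forecaster expected a high-energy product, with an alkoxy nitrogen cation beside the phenoxide. It also reasoned that bromide would have to separate its charge from that cationic centre. What could help the step? The forecaster thought the ring at C7 would stabilise a loose, cation-like carbon in the transition state. How long should the two partial bonds be? Both were expected to be long. O4-C7 should stay long because a weak nucleophile would bind only slightly at the saddle point, while C7-Br3 should stretch as bromide departed. And how high should the barrier be? The forecaster argued that the weak nitro oxygen and the charge separation would add to the barrier of a phenoxide attacking directly. It also assumed that ion-dipole contacts between the partners would be partly lost.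

Behind both energies and geometries stands a neural network potential, OrbMol v2. Counting starts at the two partners' complex, in gas-phase electronic energy, where nothing else is named. How high does the step stand? The calculation reports a barrier of 36.7 kcal/mol, and the blind forecast of 31.0 kcal/mol for the barrier was 5.7 kcal/mol too low. The path was followed from a single initial conformer.

What can bond orders and charges add? Bond orders (Wiberg) and charges were taken from GFN2-xTB. Which way does charge move between the two partners? The substrate has given up charge at the saddle point, and the fluorobenzyl bromide has taken up charge at the saddle point. What of the nitro group that carries the attacking oxygen? The saddle point has N5-O4 with a bond order of 1.10 at the transition state.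

Next comes the bond to bromine. The fluorobenzyl bromide has C7-Br3 measuring 1.97 Å at the start of the path. The calculation then shows C7-Br3 with a bond order of 0.18 at the saddle point, with C7-Br3 measuring 2.79 Å at the transition state. The guess of 2.50 Å for C7-Br3 was 0.29 Å too short.

What about the bond to oxygen? The product has an O4-C7 length of 1.48 Å at the end of the path. The calculation also shows O4-C7 with a bond order of 0.58 at the saddle, alongside O4-C7 measuring 1.77 Å at the saddle point. The forecast of 2.05 Å for O4-C7 was 0.28 Å too long. The potential mimics ωB97M-V in def2-TZVPD.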